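Which bonds have to be made and which have to be broken, atom by atom, in `COC(OC)[C:4]([N-:9][N+:8]#[C:2]C)=[O:5]>>COC(OC)[c:4]1[n:9][n:8][c:2](C)[o:5]1`? The step drawn here, read from left to right, is a ring closure of an N-acyl nitrile imine to a 1,3,4-oxadiazole. Let us go through it bond by bond. The one bond that forms is C2-O5. Does any bond break outright? None does: in this step you have one new bond and three bonds that change order. N9-C4 rises to a double bond. C4-O5 drops to a single bond. C2-N8 starts as a triple bond and ends as a double bond in the ring as drawn.

What is the reactant, then? Look at the left-hand side. It is an open chain with two formal charges, a negative one on N9 and a positive one on N8. C2 is joined to N8 by the triple bond, and N8 is joined to N9. N9 is joined to C4, the carbon of a carbonyl group, and O5 is the oxygen of that carbonyl group. Follow the chain from C2 through N8, N9 and C4 to O5: the two ends of that chain are the atoms of the new bond, so a ring closes.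

What do the reacting atoms carry beyond the chain itself? C2 bears a methyl group, and that is its only substituent. C4 bears a dimethoxymethyl group: a carbon with one hydrogen and two methoxy groups on it. Neither group has a bond that changes in this step. O5, N8 and N9 carry no substituent at all, in the reactant or in the product.

Now the right-hand side. The product is neutral, with no formal charge on any atom. It contains a five-membered ring of two carbons, two nitrogens and one oxygen. Go round that ring and you meet C4, N9, N8, C2 and O5, and then C4 again. The two nitrogens stand side by side, and O5 stands between the two carbons. The methyl group stays on C2 and the dimethoxymethyl group stays on C4, so the two substituents end up on the ring carbons on either side of O5.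

At B3LYP-D3(BJ)/def2-SVP in the gas phase: electronic energies, counted from the minimum at the reactant end of the path; a bond's progress is the share made of its change in Wiberg bond order between the path's two ends. The step has a barrier of 6.2 kcal/mol and a reaction energy of -31.8 kcal/mol. The saddle point in numbers: C2-O5 2.34 Å (bond order 0.21). At the saddle point the forming bond has come 15% of its way; its class, 97 steps computed alike, has a median of 16%, with eight of ten from 15% to 17%: this step lies at the lower edge of that span, within a point of its end. Of these steps the half with a reaction energy of -31.8 kcal/mol or under has its saddle points at a median of 16%, the other half at 16%: within a point of each other: in this class the two halves do not part; this step is of the more downhill half. Beside two other classes computed alike, from the most downhill on, each with its median reaction energy and the median of how far the bonds have come at its saddle points: 47 steps of the kind a 1,3-dipolar cycloaddition of a nitrile imine to a nitrile: -78.0 kcal/mol, 17%; this step's own class, 97 steps: -31.8 kcal/mol, 16%; 701 steps of the kind an electrocyclic ring opening of a cyclobutenone to a vinylketene: -1.1 kcal/mol, 59%. Eight of ten or more of the steps of this step's class keep within one point of its median; allow for as much on a next step of the class. With the geometries unchanged, a better level, ωB97M-V/def2-TZVP, gives this step a reaction energy of -40.6 kcal/mol. At ωB97M-V/def2-TZVP the median reaction energy for this step's class would be about -41 kcal/mol in place of -31.8 kcal/mol.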